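Let us put the step on the board: `C1(c2ccc(cc2)F)CC[N:2](CCC(=O)c2ccc(F)cc2)CC1.Fc1ccc([CH2:6][Br:4])cc1>>O=C(CC[N@+:2]1([CH2:6]c2ccc(F)cc2)CC[C@H](c2ccc(F)cc2)CC1)c1ccc(F)cc1.[Br-:4]`. On the left, N2 is a ring nitrogen with three carbon neighbours: two ring methylenes and a chain methylene. That chain runs through a second methylene to a ketone carbonyl carrying a fluorophenyl ring. The ring around N2 bears another fluorophenyl group, on the ring carbon three bonds away from N2. In the fluorobenzyl bromide, C6 is a methylene carbon bearing Br4 and a third fluorophenyl ring. On the right, N2 has four carbon neighbours and a formal positive charge, and Br4 stands alone as bromide.

The drawing shows a halide displacement at carbon by a tertiary amine.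

Two bonds change: N2-C6 forms and C6-Br4 breaks. How long are these two bonds at the saddle point? Take the breaking bond: the computation gives C6-Br4 measuring 1.96 Å at the reactant end of the path and C6-Br4 measuring 2.57 Å at the saddle. For the forming bond, the optimised structures have N2-C6 measuring 2.01 Å at the saddle and N2-C6 measuring 1.53 Å in the path's last minimum.

Lengths are one measure, and we can add two others. Here Wiberg bond orders and charges stem from GFN2-xTB. What bonding do we see in the two bonds at the transition state? We find an N2-C6 bond order of 0.35 in the transition structure and a C6-Br4 bond order of 0.45. Which partner gives charge to which? The substrate has given up charge at the transition state, and the fluorobenzyl bromide has taken up charge at the transition state.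

That leaves the question of how high this climb is. Both geometries and energies were computed with a neural network potential named OrbMol v2. Energies are gas-phase electronic energy, measured from the complex of the two partners, save where noted. The calculation gives this step a barrier of 26.3 kcal/mol. The path was traced from one starting conformer. The potential was trained to match ωB97M-V with def2-TZVPD.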